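Study notes, for later. The forecaster could see the structures, which bonds change, the level and the medium. It could see no number from the calculation: no energy, no distance, no bond order.

The reaction as drawn, with labels on the reacting atoms: `CO[C:4]1=[C:6](C)[C@H:3]2[C:9](=O)[O:5][C@@H:1]1[C:2](C(F)(F)F)=[CH:11]2>>O=[C:9]=[O:5].CO[c:4]1[cH:1][c:2](C(F)(F)F)[cH:11][cH:3][c:6]1C`.

The step drawn here, read from left to right, is a retro-Diels-Alder loss of carbon dioxide from the bicyclic adduct of a 2-pyrone and an alkyne.

Reading the left side. The reactant has a six-membered carbocycle. Its atoms, in ring order, are C1, C2, C11, C3, C6 and C4. C1 and C3 are the bridgeheads, and a lactone bridge joins them: C1 is bonded to O5, O5 to the carbonyl carbon C9, and C9 to C3. C4 carries the methoxy group and is drawn double to C6, which carries a methyl group. C2 carries the trifluoromethyl group and is drawn double to C11. Each of C3, C1 and C11 carries one hydrogen. On the right, O5 and C9 have left as carbon dioxide, and the carbocycle is a benzene ring with its methoxy, methyl and trifluoromethyl groups still in place. Two bonds break as drawn: C3-C9 and C1-O5. Three questions come from the drawing: how high is the barrier, how long are these two bonds at the transition state, and where on the path does that point sit?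

Now the forecast. The forecaster reasoned that the two bridging bonds would break in one event and that they would not stretch equally. It argued that stretching C1-O5 would put positive character on C1 and, mistakenly, that this character would spread through C4 onto the methoxy oxygen; in fact C4 is the middle carbon of an allyl unit, so the charge can spread to C6 but not onto that oxygen. The forecaster expected the departing carboxylate part to accept the negative charge. It reasoned that this supposed polar help would put C1-O5 in the lead and make it considerably the longer of the two at the transition state. The forecaster thought that C3-C9 would lag and stretch less because the ring carbon next to it had no donor. It then settled on one distance for each bond. For the barrier, the forecaster expected the gain of a benzene ring and carbon dioxide to keep the value below that of a similar fragmentation with no such ring at the end. It committed to one figure on that ground of comparison. The forecaster judged that partial cleavage and the developing ring would balance incomplete separation and that the transition state would be central.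

Now the calculation. What follows is electronic energy at ωB97M-V/def2-TZVP on geometries from B3LYP-D3(BJ)/def2-SVP in the gas phase wherever nothing else is named, with each barrier counted from the reactant at its lowest located minimum.

The step has a 19.8 kcal/mol barrier in electronic energy above the reactant at its lowest located minimum at ωB97M-V/def2-TZVP//B3LYP-D3(BJ)/def2-SVP in the gas phase. The blind forecast of 27.0 kcal/mol for the barrier in electronic energy above the reactant at its lowest located minimum at ωB97M-V/def2-TZVP//B3LYP-D3(BJ)/def2-SVP in the gas phase lies 7.2 kcal/mol over the calculated value.

For the whole step, reactant to the two products, the calculation has a -47.2 kcal/mol reaction energy in electronic energy between the separate, relaxed molecules of the two sides at ωB97M-V/def2-TZVP//B3LYP-D3(BJ)/def2-SVP in the gas phase.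

Next, the geometry, one bond at a time. The carbon-carbon bond goes from a C3-C9 distance of 1.55 Å at the reactant end of the path to a C3-C9 distance of 1.73 Å at the transition state. The forecast of 1.95 Å for C3-C9 is 0.22 Å longer than the calculated value.

Then the carbon-oxygen bond, which goes from a C1-O5 distance of 1.46 Å at the reactant end of the path to a C1-O5 distance of 1.91 Å at the transition state. The forecast of 2.20 Å for C1-O5 is 0.29 Å longer than the calculated value.

The optimised saddle point carries a single imaginary frequency of 581i cm-1. Within that mode, C3-C9 makes up 41% of the stretching of the two breaking bonds in the imaginary mode, and C1-O5 makes up 59% of the stretching of the two breaking bonds in the imaginary mode.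

On to bond orders. Charges are IAO charges and bond orders are Wiberg bond orders in the IAO basis, at B3LYP-D3(BJ)/def2-SVP.

The two bridging bonds stand at C3-C9 with a bond order of 0.67 at the transition state and C1-O5 with a bond order of 0.46. The leaving bridge itself has O5-C9 with a bond order of 1.38. Around the carbocycle, the single bonds of the drawing have C3-C11 with a bond order of 1.10, C3-C6 with a bond order of 1.07 and C2-C1 with a bond order of 1.13. The fourth of them is C1-C4 with a bond order of 1.15. The two drawn double bonds of the ring have C11-C2 with a bond order of 1.67 and C6-C4 with a bond order of 1.56.

As for the timing, along the path the bonds change in one stage, and along the path C3-C9 lags behind C1-O5. In numbers, C3-C9 has made 27% of its change in bond order at the transition state, and C1-O5 has made 49% of its change in bond order. On average the two breaking bonds stand at 38% of their change in bond order. The blind forecast that the transition state would be central does not hold: the transition state is early.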